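`C/[C:1]([CH3:3])=[CH:8]/[CH:6]=[N:9]/c1cccnc1`

C1 carries two methyl groups, and one of them holds C3 with its hydrogen H3. C1 is double-bonded to C8, C8 is joined to C6, and C6 is double-bonded to N9, which bears a pyridine ring. Drawn with labels, the step is `C/[C:1]([CH3:3])=[CH:8]/[CH:6]=[N:9]/c1cccnc1>>C[C:1](=[CH2:3])/[CH:8]=[CH:6]\[NH:9]c1cccnc1`.

As drawn, from left to right, this step is a [1,5] sigmatropic shift of hydrogen from a methyl group, cis to the imine carbon and facing the lone pair of nitrogen, to the nitrogen of a 1-azadiene, giving a dienamine.

Reading across the arrow, H3-N9 forms and H3-C3 breaks. C3-C1 rises to a double bond and C8-C6 rises to a double bond, while C1-C8 drops to a single bond and C6-N9 drops to a single bond. Two questions to keep in mind: how high is the climb, and where does the product lie relative to the reactant?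

The forecaster reasoned that the methyl hydrogen would have to be stretched away from carbon while the chain bends into a ring-like shape. The forecaster thought the nitrogen end would help, because its lone pair would be available and the new bond to hydrogen should form readily. The aryl group on nitrogen was thought to spread the charge developing at the transition state. The forecaster concluded that the barrier should sit below that of a purely hydrocarbon case.

The forecaster argued that the imine form should lie below the dienamine because a carbon-nitrogen double bond should be stronger than the carbon-carbon double bond replacing it. A terminal methylene on C3 was expected to be less stabilized than the trisubstituted alkene at C1. Conjugation of the nitrogen lone pair with the diene and the pyridine ring should recover part of that loss. The forecaster concluded that the product should lie uphill of the reactant.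

Time for the height itself. What follows is electronic energy at ωB97M-V/def2-TZVP on geometries from B3LYP-D3(BJ)/def2-SVP in the gas phase, with each barrier counted from the reactant at its lowest located minimum, wherever nothing else is named. The calculation gives a 29.4 kcal/mol barrier at ωB97M-V/def2-TZVP//B3LYP-D3(BJ)/def2-SVP in the gas phase, in electronic energy, above the reactant at its lowest located minimum. The blind forecast of 33.0 kcal/mol for the barrier in electronic energy above the reactant at its lowest located minimum at ωB97M-V/def2-TZVP//B3LYP-D3(BJ)/def2-SVP in the gas phase turned out 3.6 kcal/mol too high.

That number is one kind of energy among several, so note the others in order. Next on the ladder comes a 26.6 kcal/mol barrier at ωB97M-V/def2-TZVP//B3LYP-D3(BJ)/def2-SVP in the gas phase, in electronic energy with zero-point energy, above the reactant at its lowest located minimum. Then comes a 26.0 kcal/mol barrier at ωB97M-V/def2-TZVP//B3LYP-D3(BJ)/def2-SVP in the gas phase, in enthalpy, above the reactant at its lowest located minimum. One rung on stands a 27.4 kcal/mol barrier at ωB97M-V/def2-TZVP//B3LYP-D3(BJ)/def2-SVP in the gas phase, in free energy (harmonic, 1 atm), above the reactant at its lowest located minimum. Changing the treatment of the soft vibrations brings a 27.2 kcal/mol barrier at ωB97M-V/def2-TZVP//B3LYP-D3(BJ)/def2-SVP in the gas phase, in free energy (low modes after Grimme, 1 atm), above the reactant at its lowest located minimum.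

The standard state of a dissolved species' free energy is the fixed concentration at which that species is taken to be present. On that footing the harmonic treatment carries a 27.4 kcal/mol barrier at ωB97M-V/def2-TZVP//B3LYP-D3(BJ)/def2-SVP in the gas phase, in free energy (harmonic, 1 M), above the reactant at its lowest located minimum. The other treatment, on the same footing, carries a 27.2 kcal/mol barrier at ωB97M-V/def2-TZVP//B3LYP-D3(BJ)/def2-SVP in the gas phase, in free energy (low modes after Grimme, 1 M), above the reactant at its lowest located minimum.

Every barrier so far counts from the reactant at its lowest located minimum. The path has a starting point of its own at its reactant end, and there the calculation has a 29.4 kcal/mol barrier at ωB97M-V/def2-TZVP//B3LYP-D3(BJ)/def2-SVP in the gas phase, in electronic energy, above the minimum at the reactant end of the path.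

Now the far end of the step. The path ends on a reaction energy of 2.3 kcal/mol at B3LYP-D3(BJ)/def2-SVP in the gas phase, in electronic energy, between the minima at the two ends of the path. Its companion is a reaction energy of 3.4 kcal/mol at ωB97M-V/def2-TZVP//B3LYP-D3(BJ)/def2-SVP in the gas phase, in electronic energy, between the minima at the two ends of the path. Last stands a reaction energy of 3.0 kcal/mol at ωB97M-V/def2-TZVP//B3LYP-D3(BJ)/def2-SVP in the gas phase, in electronic energy, between the reactant and the product, each at its lowest located minimum. The blind forecast of 5.0 kcal/mol for the reaction energy in electronic energy between the reactant and the product, each at its lowest located minimum at ωB97M-V/def2-TZVP//B3LYP-D3(BJ)/def2-SVP in the gas phase turned out 2.0 kcal/mol too high, which counts as a hit.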